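`CC[C:8]1=[CH:7][CH:9]=[CH:3]C1.c1coc([CH:5]=[O:4])n1`

The ring of six atoms in which the bonds change runs C8, C7, C9, C3, O4, C5 and back to C8 in the reaction `CC[C:8]1=[CH:7][CH:9]=[CH:3]C1.c1coc([CH:5]=[O:4])n1>>CC[C@@:8]12C[C@@H:3]([CH:9]=[CH:7]1)[O:4][C@H:5]2c1ncco1`. The step drawn here, read from left to right, is a hetero-Diels-Alder reaction of a diene with a heterodienophile. Read from the structures, C8-C5 forms and C3-O4 forms, while C5-O4 drops to a single bond. In the carbon chain, C8-C7 and C9-C3 drop to single bonds and C7-C9 rises to a double bond. C8 carries the ethyl group, and C5 carries a hydrogen and the ring that holds oxygen and nitrogen. The methylene carbon linking C8 and C3 in the five-membered ring of the reactant ends as the bridge across the new six-membered ring, and the product as drawn has stereocentres at C8, C3 and C5. The transition state has the endo shape.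

How high is the climb to this one saddle point? What number does it take in each kind of energy, and which way does each change of kind move it? Where does the step end?

Throughout, energies are given in electronic energy at ωB97M-V/def2-TZVP//B3LYP-D3(BJ)/def2-SVP in the gas phase and a barrier is counted from the separated molecules, unless something else is named. Bare electronic energy is the starting point, and in the calculation the saddle point carries a barrier of 15.4 kcal/mol in electronic energy above the separated molecules at ωB97M-V/def2-TZVP//B3LYP-D3(BJ)/def2-SVP in the gas phase. Vibrations enter next. With zero-point energy, the computed saddle point has a barrier of 17.3 kcal/mol in electronic energy with zero-point energy above the separated molecules at ωB97M-V/def2-TZVP//B3LYP-D3(BJ)/def2-SVP in the gas phase. Enthalpy is the following kind, and here the same saddle point has a barrier of 16.5 kcal/mol in enthalpy above the separated molecules at ωB97M-V/def2-TZVP//B3LYP-D3(BJ)/def2-SVP in the gas phase. In free energy with harmonic vibrations, the calculation arrives at a barrier of 30.7 kcal/mol in free energy (harmonic, 1 atm) above the separated molecules at ωB97M-V/def2-TZVP//B3LYP-D3(BJ)/def2-SVP in the gas phase. Stated as a shift, going from electronic energy to free energy (harmonic, 1 atm) at B3LYP-D3(BJ)/def2-SVP in the gas phase raises the barrier, counted from the separated molecules, by 15.3 kcal/mol.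

The soft vibrations can be treated in another way. In the treatment of low modes after Grimme, the entropy of each vibration lies between that of a harmonic oscillator and that of a free rotor, the softer vibrations standing closer to the rotor, while zero-point energy and enthalpy stay harmonic. With that treatment the saddle point carries a barrier of 31.3 kcal/mol in free energy (low modes after Grimme, 1 atm) above the separated molecules at ωB97M-V/def2-TZVP//B3LYP-D3(BJ)/def2-SVP in the gas phase.

The standard state is the remaining choice. The other standard state gives a barrier of 28.8 kcal/mol in free energy (harmonic, 1 M) above the separated molecules at ωB97M-V/def2-TZVP//B3LYP-D3(BJ)/def2-SVP in the gas phase. With low modes after Grimme, it gives a barrier of 29.4 kcal/mol in free energy (low modes after Grimme, 1 M) above the separated molecules at ωB97M-V/def2-TZVP//B3LYP-D3(BJ)/def2-SVP in the gas phase.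

Where the path ends is the last point. The step closes with a -1.9 kcal/mol reaction energy in electronic energy between the minima at the two ends of the path at B3LYP-D3(BJ)/def2-SVP in the gas phase. It also carries a -8.4 kcal/mol reaction energy in electronic energy between the minima at the two ends of the path at ωB97M-V/def2-TZVP//B3LYP-D3(BJ)/def2-SVP in the gas phase.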